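In the reaction `CCC[C:6]#[N+:1][S-:4].c1cncc([C:3]#[CH:8])c1>>CCC[c:6]1[n:1][s:4][c:3](-c2cccnc2)[cH:8]1`, a propyl group sits on C6, which is triple-bonded to N1. N1 carries S4, with a formal positive charge on N1 and a formal negative charge on S4. On the other partner, a pyridyl ring sits on C3, and C8 at the far end of the triple bond carries a hydrogen. The step drawn here, read from left to right, is a 1,3-dipolar cycloaddition of a nitrile sulfide to an alkyne. The new bonds C6-C8 and S4-C3 close a five-membered ring.

From the structures one would expect the dipole to be a short-lived species with a weak nitrogen-sulfur link and a small gap between its frontier orbitals. The forecaster reasoned that such a dipole should add readily to an alkyne. The propyl group on C6 should raise the barrier marginally. The pyridyl ring on C3 should lower the empty orbital of the alkyne and stabilise the transition state. The forecaster judged that the barrier should come from balancing these effects. Two pi bonds would be traded for two new bonds. The forecaster reasoned that gaining an aromatic ring and consuming an unstable dipole should make the step release energy.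

Unless something else is named, an energy here is an electronic energy at ωB97M-V/def2-TZVP on geometries from B3LYP-D3(BJ)/def2-SVP in the gas phase, and a barrier is counted from the separated molecules. The calculation finds an 11.5 kcal/mol barrier in electronic energy above the separated molecules at ωB97M-V/def2-TZVP//B3LYP-D3(BJ)/def2-SVP in the gas phase. The blind forecast of 10.0 kcal/mol for the barrier in electronic energy above the separated molecules at ωB97M-V/def2-TZVP//B3LYP-D3(BJ)/def2-SVP in the gas phase lies 1.5 kcal/mol under the calculated value and counts as a hit.

Zero-point energy is the vibrational energy that a molecule keeps even in its lowest vibrational state. With that term included, the saddle point stands at an 11.8 kcal/mol barrier in electronic energy with zero-point energy above the separated molecules at ωB97M-V/def2-TZVP//B3LYP-D3(BJ)/def2-SVP in the gas phase. Enthalpy comes next, with an 11.8 kcal/mol barrier in enthalpy above the separated molecules at ωB97M-V/def2-TZVP//B3LYP-D3(BJ)/def2-SVP in the gas phase. Free energy then brings a 23.1 kcal/mol barrier in free energy (harmonic, 1 atm) above the separated molecules at ωB97M-V/def2-TZVP//B3LYP-D3(BJ)/def2-SVP in the gas phase. Going from electronic energy to free energy (harmonic, 1 atm) at B3LYP-D3(BJ)/def2-SVP in the gas phase raises the barrier, counted from the separated molecules, by 11.6 kcal/mol. The treatment of the low modes brings a 24.9 kcal/mol barrier in free energy (low modes after Grimme, 1 atm) above the separated molecules at ωB97M-V/def2-TZVP//B3LYP-D3(BJ)/def2-SVP in the gas phase. The other standard state has a 23.0 kcal/mol barrier in free energy (low modes after Grimme, 1 M) above the separated molecules at ωB97M-V/def2-TZVP//B3LYP-D3(BJ)/def2-SVP in the gas phase. Its harmonic counterpart is a 21.2 kcal/mol barrier in free energy (harmonic, 1 M) above the separated molecules at ωB97M-V/def2-TZVP//B3LYP-D3(BJ)/def2-SVP in the gas phase.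

The step ends with a reaction energy in electronic energy between the minima at the two ends of the path at B3LYP-D3(BJ)/def2-SVP in the gas phase that comes to -70.1 kcal/mol. The path also has a reaction energy in electronic energy between the minima at the two ends of the path at ωB97M-V/def2-TZVP//B3LYP-D3(BJ)/def2-SVP in the gas phase that comes to -76.5 kcal/mol. The two sides show a reaction energy in electronic energy between the separate, relaxed molecules of the two sides at ωB97M-V/def2-TZVP//B3LYP-D3(BJ)/def2-SVP in the gas phase that comes to -84.7 kcal/mol. The blind forecast of -62.0 kcal/mol for the reaction energy in electronic energy between the separate, relaxed molecules of the two sides at ωB97M-V/def2-TZVP//B3LYP-D3(BJ)/def2-SVP in the gas phase lies 22.7 kcal/mol over the calculated value.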